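Student: What does it do to this acyl shift from nitrogen to oxygen if the methyl group on the migrating carbon is replaced by a hydroxy group?

Tutor: Let us begin with the drawn structures. The hydroxy member is `O=[C:2](O)[N:3](O)[C:1](O)=[O:5]`, and it goes to `O=[C:2](O)[O:5]/[C:1](O)=[N:3]/O`. The methyl member is `C[C:2](=O)[N:3](O)[C:1](O)=[O:5]`, and it goes to `C[C:2](=O)[O:5]/[C:1](O)=[N:3]/O`. In both, N3 carries a hydroxy group and two carbonyl carbons, C1 and C2. C1 bears a hydroxy group and the carbonyl oxygen O5. C2 bears its own carbonyl oxygen and the one group that varies. The bond N3-C2 breaks and the bond C2-O5 forms, while C1 stays attached to N3 and to O5. The reacting atoms C2, N3, C1 and O5 form a ring of four atoms at the transition state. The varied group therefore sits directly on the atom that trades one bond for another.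

What is open, then? How high is each barrier? How far has each bond at C2 come at the saddle point? What charge do C2, N3 and O5 carry there?

A word on conventions: barriers are counted from the minimum at the reactant end of the path; unless something else is named they are given in electronic energy, in the gas phase, at ωB97M-V/def2-TZVP//B3LYP-D3(BJ)/def2-SVP. According to the calculation, going from the methyl member to the hydroxy member raises the barrier in electronic energy above the minimum at the reactant end of the path at ωB97M-V/def2-TZVP//B3LYP-D3(BJ)/def2-SVP in the gas phase by 10.5 kcal/mol, from 33.1 kcal/mol to 43.6 kcal/mol.

Now to the two transition states, and again a convention: bond orders are Wiberg bond orders in the IAO basis and charges are IAO charges, at B3LYP-D3(BJ)/def2-SVP. The group stands on C2, and the bond that C2 gives up is N3-C2. For this bond, the share of its change in bond order that N3-C2 has made at the transition state of the methyl member, 65%, and that at the transition state of the hydroxy member, 60%, are about the same. The bond that C2 takes on is C2-O5, and here the share of its change in bond order that C2-O5 has made at the transition state of the hydroxy member, 47%, is larger than that at the transition state of the methyl member, 41%. Within one member, at the transition state of the methyl member, C2-O5 is less advanced than N3-C2. As for the place of the saddle point on the path, the transition state is central in both members.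

Next come the charges, starting at the carbon with the varied group. The computed structures show that the charge on C2 at the transition state of the methyl member, 0.51 e, is more negative than that at the transition state of the hydroxy member, 0.63 e. At the oxygen that receives the acyl group, the charge on O5 at the transition state of the methyl member, -0.44 e, is more negative than that at the transition state of the hydroxy member, -0.40 e. At the nitrogen that releases it, the charge on N3 at the transition state of the hydroxy member, -0.20 e, is more positive than that at the transition state of the methyl member, -0.25 e.

Where does the step end? For the two ends of the path, the reaction energy in electronic energy between the minima at the two ends of the path at ωB97M-V/def2-TZVP//B3LYP-D3(BJ)/def2-SVP in the gas phase for the methyl member, 9.8 kcal/mol, is lower than that for the hydroxy member, 12.1 kcal/mol.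

Which of these charges goes with the barrier in this pair?

In this pair the lower barrier in electronic energy above the minimum at the reactant end of the path at ωB97M-V/def2-TZVP//B3LYP-D3(BJ)/def2-SVP in the gas phase goes with the more negative charge on N3 at the transition state.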